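Question: how high is the barrier of the exo ring closure between `[CH2-]/[N+](C)=C\C#N` and `C=COC(C)=O`, and in how many ways can that one saddle point be quoted?

Read the drawn structures. In `C/[N+:1]([CH2-:5])=[CH:3]/C#N` the positively charged N1 carries a methyl group and sits between two carbon ends. C5 is a bare methylene end with the formal negative charge. C3 bears one hydrogen and the cyano group. In `CC(=O)O[CH:8]=[CH2:9]` the double bond C9-C8 has the acetoxy oxygen on C8, and C9 is an unsubstituted methylene end. The new bonds are C3-C9 and C5-C8, and C9-C8 and N1-C3 each drop to a single bond. The product `CC(=O)O[C@@H]1C[C@H](C#N)N(C)C1` is a five-membered ring with one nitrogen.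

The forecaster reasoned that both partners are rich in electrons and that the alkene has no strong acceptor group. It reasoned that the gap between the frontier orbitals would therefore be moderate, so the climb should exceed that of an acrylate with the same ylide. The forecaster thought that the step should stay accessible, since it judged the ylide reactive and cheap to reorganise. For the reaction energy the forecaster argued that two new sigma bonds would be bought with one pi bond and the delocalised pi system of the ylide. It expected the lost stabilisation by the cyano group to be repaid by those bonds.

Now the convention: barriers are counted from the separated molecules; unless something else is named they are given in electronic energy, in the gas phase, at ωB97M-V/def2-TZVP//B3LYP-D3(BJ)/def2-SVP. For this saddle point the calculation finds a barrier in electronic energy above the separated molecules at ωB97M-V/def2-TZVP//B3LYP-D3(BJ)/def2-SVP in the gas phase that comes to 2.7 kcal/mol. On the height of the climb, the blind forecast of 19.0 kcal/mol for the barrier in electronic energy above the separated molecules at ωB97M-V/def2-TZVP//B3LYP-D3(BJ)/def2-SVP in the gas phase came out 16.3 kcal/mol too high. The ring closure comes with a reaction energy of -64.9 kcal/mol in electronic energy between the separate, relaxed molecules of the two sides at ωB97M-V/def2-TZVP//B3LYP-D3(BJ)/def2-SVP in the gas phase. The blind forecast of -38.0 kcal/mol for the reaction energy in electronic energy between the separate, relaxed molecules of the two sides at ωB97M-V/def2-TZVP//B3LYP-D3(BJ)/def2-SVP in the gas phase came out 26.9 kcal/mol too high.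

The same geometries can be evaluated at other levels, and the barrier in electronic energy above the separated molecules in the gas phase, always with the saddle point and the minima on both sides as optimised at B3LYP-D3(BJ)/def2-SVP, comes to -0.2 kcal/mol at B3LYP-D3(BJ)/def2-SVP, 1.1 kcal/mol at PBE0-D3(BJ)/def2-TZVP, 1.8 kcal/mol at ωB97X-D/def2-SVP, 4.7 kcal/mol at ωB97X-D/def2-TZVP and 2.7 kcal/mol at ωB97M-V/def2-TZVP. Each can also be quoted as a shift against the geometry's own level. Set against B3LYP-D3(BJ)/def2-SVP, PBE0-D3(BJ)/def2-TZVP//B3LYP-D3(BJ)/def2-SVP raises the barrier, counted from the separated molecules, by 1.2 kcal/mol, both in electronic energy in the gas phase. Set against B3LYP-D3(BJ)/def2-SVP, ωB97X-D/def2-SVP//B3LYP-D3(BJ)/def2-SVP raises the barrier, counted from the separated molecules, by 2.0 kcal/mol, both in electronic energy in the gas phase. With the triple-zeta basis, set against B3LYP-D3(BJ)/def2-SVP, ωB97X-D/def2-TZVP//B3LYP-D3(BJ)/def2-SVP raises the barrier, counted from the separated molecules, by 4.9 kcal/mol, both in electronic energy in the gas phase.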